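The step `CC(=O)[N-:1][N+:7](C)=[CH2:6].c1cc([C:2]#[CH:5])ccn1>>CC(=O)[N:1]1[N:7](C)[CH2:6][C:2](c2ccncc2)=[CH:5]1` calls for two new bonds, C6-C2 and N1-C5, while C6-N7 drops to a single bond and the triple bond C2-C5 becomes a double bond. As drawn, from left to right, this step is a 1,3-dipolar cycloaddition of an azomethine imine to an alkyne. The azomethine imine `[CH2:6]=[N+:7](C)[N-:1]C(C)=O` is an open-chain molecule with opposite formal charges on two nitrogens bonded to each other. N1 bears the negative charge and an acetyl group. N7 bears the positive charge and a methyl group, and a double bond joins it to C6, a methylene end. The alkyne `[CH:5]#[C:2]c1ccncc1` is a pyridine ring with an ethynyl group on the ring carbon opposite the ring nitrogen. In that ethynyl group, C2 is the internal carbon, bonded to the pyridine ring, and C5 is the terminal carbon, carrying one hydrogen. Each new bond joins one end of the azomethine imine to one end of the alkyne: N1 meets the terminal carbon C5, and C6 meets the internal carbon C2. The product `CC(=O)[N:1]1[CH:5]=[C:2](c2ccncc2)[CH2:6][N:7]1C` is a molecule without formal charges, built on a five-membered ring that contains two nitrogens bonded to each other and one carbon-carbon double bond. In that ring, C6 is a methylene group between N7 and C2, C2 carries the pyridine ring and no hydrogen, and C5 stands between C2 and N1 with its hydrogen. The two levels differ in how the energy is computed, not in the structures: the geometries are those of B3LYP-D3(BJ)/def2-SVP; each reaction energy is taken between the separate, relaxed molecules of the two sides; the comparison is of electronic energies in the gas phase. This step's reaction energy reads -67.2 kcal/mol at B3LYP-D3(BJ)/def2-SVP and -58.8 kcal/mol at B3LYP-D3(BJ)/def2-TZVP; that is a shift of +8.4 kcal/mol. Over 448 counted steps of this class, the median shift is +9.2 kcal/mol, with eight of ten between +8.2 kcal/mol and +10.2 kcal/mol; this step, one of those counted, lies inside that span. On a further step of the class, the reaction energy at B3LYP-D3(BJ)/def2-TZVP is estimated as the one at B3LYP-D3(BJ)/def2-SVP plus 9.2 kcal/mol, with a margin of 1.0 kcal/mol (how far that span reaches from its median); the margin is on the shift between the two levels alone, not on how accurate either level is. Applied to this step, the rule turns -67.2 kcal/mol into -58.0 kcal/mol (plus 9.2 kcal/mol); the calculation at B3LYP-D3(BJ)/def2-TZVP has -58.8 kcal/mol; the two values lie 0.8 kcal/mol apart, inside the margin; without the median shift the two values lie 8.4 kcal/mol apart.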